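Bonds to make and break in `C1CC12[CH:7]=[CH:9][CH:6]=[CH:3]2.C[C:4](c1ccccc1)=[S:2]>>C[C@@:4]1(c2ccccc2)[C@@H:7]2C3(CC3)[C@@H:3]([CH:6]=[CH:9]2)[S:2]1`: C7-C4 and C3-S2 are the two that form, and no bond is drawn as breaking outright. The step drawn here, read from left to right, is a hetero-Diels-Alder reaction of a diene with a thiocarbonyl compound.

Left side, the diene: a five-membered carbon ring with double bonds at C7-C9 and C6-C3, and with C9-C6 as the single bond between them. The fifth ring atom carries no label. It is bonded to both C7 and C3, and it is also a member of a three-membered ring with two methylene carbons, which makes it a spiro carbon. The partner is the thiocarbonyl compound: C4 is double-bonded to S2 and carries a methyl group and a phenyl group.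

Right side: one bridged bicyclic molecule. C7-C4 and C3-S2 close a six-membered ring that runs C7, C4, S2, C3, C6, C9. C7 and C3 are the bridgeheads, and the spiro carbon is the one-atom bridge between them. C7-C9 drops to a single bond, and so does C6-C3. C9-C6 rises to a double bond. C4-S2 drops to a single bond.

At the reacting atoms: C7 and C3 each hold one hydrogen and are bonded to the spiro carbon. C4 holds no hydrogen, and its four neighbours in the product are S2, C7, the methyl carbon and the phenyl ring. S2 has two neighbours, C3 and C4. The product is drawn as one stereoisomer, with a defined configuration at C3, C4 and C7.

The energies are electronic, in the gas phase; both levels are run on one set of geometries, from B3LYP-D3(BJ)/def2-SVP; reaction energies are differences between the separate, relaxed molecules of the two sides. For this step the calculation gives a reaction energy of -5.1 kcal/mol at B3LYP/def2-SVP and of -18.7 kcal/mol at B3LYP-D3(BJ)/def2-SVP; that is a shift of -13.6 kcal/mol. Over 160 counted steps of this class, the median shift is -11.5 kcal/mol, with eight of ten between -14.2 kcal/mol and -7.9 kcal/mol; among those counted, this step lies inside that span. With a further step of this class in hand, its reaction energy at B3LYP/def2-SVP less 11.5 kcal/mol stands for the one at B3LYP-D3(BJ)/def2-SVP, give or take 3.6 kcal/mol, as far as that span reaches from the median; that margin is on the change of level alone. For this step the rule yields -5.1 kcal/mol less 11.5 kcal/mol, that is -16.6 kcal/mol, where B3LYP-D3(BJ)/def2-SVP gives -18.7 kcal/mol, 2.1 kcal/mol away, inside the margin; if the 11.5 kcal/mol is left out, the gap comes to 13.6 kcal/mol.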